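The bonds that have to be made and broken are named by their atom labels in the reaction `[H]/[N:2]=[CH:8]\O.C=[C:4]1C[CH:5]1[NH2:3]>>[H]/[N:3]=[CH:5]\C[C:4](=C)[CH:8](O)[NH2:2]`. By its class are meant the steps of two public data sets, computed anew, that share its pattern of bonds formed, broken and changed in order between the same elements. C8-C4 and N2-H3 have to form, and C4-C5 and N3-H3 have to break. One molecule has a single carbon, C8, which carries one hydrogen and a hydroxyl group and is double-bonded to N2. N2 carries one hydrogen of its own. The other molecule is a three-membered carbon ring made up of C4, C5 and an unlabelled methylene carbon. C4 has no hydrogen and carries an exocyclic methylene group through a carbon-carbon double bond. C5 carries one hydrogen and an amino group, whose nitrogen is N3 and whose two hydrogens include H3. The ring bond C4-C5 therefore joins the two ring carbons that bear substituents. The ring methylene carbon and the exocyclic methylene group stand outside the reacting atoms. C8-C4 links the two molecules, and C4-C5 breaks, which opens the three-membered ring. N3-H3 breaks and N2-H3 forms, and H3 thereby passes from N3 to N2. C5-N3 rises to a double bond, and C8-N2 drops to a single bond. At the saddle point the reacting atoms form a ring of six atoms: C8, C4, C5, N3, H3 and N2. The product is an open chain. C5 is now an imine carbon, bonded to one hydrogen, to N3 and to the former ring methylene carbon, and N3 retains one hydrogen. C8 now bears a hydrogen, the hydroxyl group, C4 and an amino group whose nitrogen is N2, with the former H3 as one of its two hydrogens. Barriers from the separated molecules, in electronic energy, in the gas phase, on geometries optimised at B3LYP-D3(BJ)/def2-SVP. Between B3LYP/def2-SVP and B3LYP-D3(BJ)/def2-SVP this step's barrier moves by -5.9 kcal/mol: from 42.9 kcal/mol to 37.0 kcal/mol. The class's own record, 88 steps computed alike: a median move of -7.2 kcal/mol, eight of ten from -8.4 kcal/mol to -5.7 kcal/mol: this step lies inside that span. A next step of this class computed alike: its barrier at B3LYP/def2-SVP plus the class's median, give or take 1.5 kcal/mol, is what to expect at B3LYP-D3(BJ)/def2-SVP: it held in eight of ten or more of these steps. This step's own sum, 35.7 kcal/mol, misses its barrier at B3LYP-D3(BJ)/def2-SVP by 1.3 kcal/mol: within the allowance; with nothing added the two barriers lie 5.9 kcal/mol apart; this step is itself among the 88 steps counted.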